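Both paths start from the same two molecules, the diazo compound `CC[C:9](C)=[N+:6]=[N-:3]` and the alkyne `CC[C:8]#[CH:2]`, and both end in a ring of five atoms. The chain of the diazo compound runs C9, N6, N3. C9 carries a methyl group and an ethyl group, N6 stands in the middle and N3 is the free end. The alkyne has two carbons to offer: C8 carries an ethyl group and C2 carries a hydrogen. Whichever way the alkyne is turned, C9 and N3 are the two atoms that take hold of it, and C9-N6 drops to a single bond. The triple bond of the alkyne is drawn as a double bond in the ring. At the transition state of each path the reacting atoms form a ring of five atoms.

The fork lies in which alkyne carbon goes to which end. On the substituted carbon at carbon path, C9-C8 forms and N3-C2 forms, and the product is `CC[C:8]1=[CH:2][N:3]=[N:6][C@:9]1(C)CC`. On the substituted carbon at nitrogen path, C9-C2 forms and N3-C8 forms, and the product is `CC[C:8]1=[CH:2][C@@:9](C)(CC)[N:6]=[N:3]1`. Reading the two products side by side, the one difference is where the ethyl group of the alkyne lands: on the ring carbon bonded to C9, or on the ring carbon bonded to N3.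

That leaves a handful of plain questions for anyone choosing between two such isomers. How is charge spread at each saddle point? How high is each barrier? How evenly are the two new bonds made on each path? And do the two rings differ in energy?

Charge comes up next, and with it the terms for everything on bonding below: the bond orders are of Wiberg's kind, in the IAO basis and the charges are IAO charges, at B3LYP-D3(BJ)/def2-SVP. The saddle point that joins C9 to C8 and N3 to C2 has N3 with a charge of -0.11 e at the transition state of the substituted carbon at carbon path, C8 with a charge of -0.07 e and C2 with a charge of -0.26 e. The saddle point that joins C9 to C2 and N3 to C8 has N3 with a charge of -0.13 e at the transition state of the substituted carbon at nitrogen path, C2 with a charge of -0.27 e and C8 with a charge of -0.05 e. In both lists, C2 is the carbon with the hydrogen and C8 the carbon with the ethyl group.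

Now for the heights, and the ground rule for them: barriers are counted from the separated molecules; unless something else is named they are given in electronic energy, in the gas phase, at ωB97M-V/def2-TZVP//B3LYP-D3(BJ)/def2-SVP. Setting the two saddle points side by side, going from the substituted carbon at nitrogen path to the substituted carbon at carbon path raises the barrier in electronic energy above the separated molecules at ωB97M-V/def2-TZVP//B3LYP-D3(BJ)/def2-SVP in the gas phase by 2.3 kcal/mol, from 11.9 kcal/mol to 14.2 kcal/mol. On that gap, the substituted carbon at nitrogen path is favoured over the substituted carbon at carbon path, of the paths computed.

What sets the two saddle points apart? How far each has travelled toward the ring is the place to begin: the transition state is early in both paths. How evenly are the two new bonds made? Here the synchronicity at the transition state of the substituted carbon at carbon path, 0.92, is larger than that at the transition state of the substituted carbon at nitrogen path, 0.85. What about the overall progress of those bonds and the charge on the diazo carbon? On those two counts, the two paths are about the same in the mean share of their change in bond order that the two forming bonds have made and the charge on C9, all at the transition state.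

Do the two rings themselves differ? For the finished products, the reaction energy in electronic energy between the separate, relaxed molecules of the two sides at ωB97M-V/def2-TZVP//B3LYP-D3(BJ)/def2-SVP in the gas phase on the substituted carbon at nitrogen path, -60.7 kcal/mol, and that on the substituted carbon at carbon path, -60.6 kcal/mol, are about the same. Turning to the method behind the geometries, the barrier in electronic energy above the separated molecules at B3LYP-D3(BJ)/def2-SVP in the gas phase on the substituted carbon at carbon path, 11.1 kcal/mol, is higher than that on the substituted carbon at nitrogen path, 8.9 kcal/mol.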